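Student: What happens when the substrate meets the fluorobenzyl bromide?

Tutor: What does the saddle point between the two sides look like, and how high does it stand? Begin with the step as drawn: `n1c(ccc2nc(oc12)-c1c[n:3]c2n(ccc2c1)C)F.c1c(ccc(c1)F)[CH2:8][Br:2]>>Cn1c2[n+:3]([CH2:8]c3ccc(F)cc3)cc(-c3nc4c(nc(F)cc4)o3)cc2cc1.[Br-:2]`

What happens here is an SN2 attack on an alkyl halide by the ring nitrogen of a pyridine-type ring.

Now read the drawing. On the left, N3 has no bond to C8. On the right, N3 carries C8 and a positive formal charge, and Br2 stands alone as a bromide ion. So two bonds change: N3-C8 forms and C8-Br2 breaks. Look next at the neighbours. The core of the substrate is two fused rings, one of six atoms and one of five, and a methyl group sits on the nitrogen of the five-membered ring. N3 is the other ring nitrogen of that core. One of its neighbours is a ring carbon with a hydrogen, and the other is the fusion carbon that carries the methylated nitrogen. C8 is a methylene carbon bearing Br2 and a fluorophenyl ring.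

That leaves three open questions. How long are the two bonds at the saddle point? How much bonding does each one have there? Which partner gives up electrons?

Take the lengths. The fluorobenzyl bromide has C8-Br2 at 1.96 Å at the reactant end of the path. The saddle point shows N3-C8 of length 1.95 Å and C8-Br2 at 2.62 Å in the transition state. For comparison, the calculation returns N3-C8 at 1.50 Å at the path's end.

Now the bonding itself: GFN2-xTB yielded charges and Wiberg bond orders. The saddle point has N3-C8 with a bond order of 0.37 at the saddle point and C8-Br2 with a bond order of 0.42.

And the electrons? The substrate has given up charge at the transition state, and the fluorobenzyl bromide has taken up charge at the transition state.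

That leaves the height. The source of geometries and energies is OrbMol v2 (a neural network potential). For the energy, numbers mean gas-phase free energy (298 K, 1 atm, low modes after Grimme), counted from the separated molecules, unless said otherwise. In the calculation, this step has a 42.2 kcal/mol barrier. The path began from one starting conformer. The potential approximates ωB97M-V/def2-TZVPD.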